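`c1cc(N(C(=S)N2[C@H](CC(c3c(C)n(-c4ccc(cc4)C)nn3)=N2)c2ccccc2)[C:9]([O:1][C:8](C)([CH3:6])C)=[O:3])ccc1`

Three bonds are at stake in this step, O3-H6, O1-C8 and C6-H6, and you can read them off the drawing: `c1cc(N(C(=S)N2[C@H](CC(c3c(C)n(-c4ccc(cc4)C)nn3)=N2)c2ccccc2)[C:9]([O:1][C:8](C)([CH3:6])C)=[O:3])ccc1>>c1cc(ccc1)N([C:9]([OH:3])=[O:1])C(=S)N1[C@@H](c2ccccc2)CC(=N1)c1c(n(nn1)-c1ccc(cc1)C)C.[C:8](C)(=[CH2:6])C`. O3-H6 forms, while O1-C8 and C6-H6 break. This is a loss of isobutene from a tert-butyl carbamate.

What sits around those atoms? C9 is the carbonyl carbon: it is double-bonded to O3, single-bonded to O1, and joined to a nitrogen that also carries a phenyl ring and a thiocarbonyl group. C8 is the quaternary carbon of the tert-butyl group. It carries O1, two methyl groups and C6, and C6 is a third methyl carbon, the one bearing H6. So the hydrogen that O3 receives comes from a methyl group on C8. The neighbouring bonds change as well: C9-O3 becomes a single bond, C9-O1 turns into a double bond, and C8-C6 rises to a double bond.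

Now ask yourself some questions about the saddle point. How far has O1-C8 stretched? Is H6 closer to O3 or to C6? The optimised structures give an O1-C8 distance of 1.47 Å at the reactant end and a C6-H6 distance of 1.09 Å in the path's first minimum. Against those stand lengths of 1.37 Å for O3-H6 and 2.20 Å for O1-C8 and 1.27 Å for C6-H6 in the transition structure. For the new bond, compare an O3-H6 distance of 0.98 Å in the path's last minimum.

And how much bonding does each atom pair show? For that, note that GFN2-xTB supplied the Wiberg bond orders. Around the hydrogen, the calculation returns an O3-H6 bond order of 0.30 at the transition state beside a C6-H6 bond order of 0.52. The carbon-oxygen bond that breaks shows an O1-C8 bond order of 0.18. Around it you find a C9-O1 bond order of 1.46, a C9-O3 bond order of 1.35 and a C8-C6 bond order of 1.38.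

So what is the barrier, and where does the step end? The energies need their setting: numbers mean gas-phase free energy (low modes after Grimme, 1 atm and 298 K), counted from the minimum on the reactant side. Both energies and geometries were obtained with the neural network potential OrbMol v2. The potential aims to copy ωB97M-V with def2-TZVPD. A small network trained on similar steps at the potential's target DFT level corrected the electronic energies. The climb comes out as a barrier of 36.1 kcal/mol. The balance of the step is an 11.2 kcal/mol reaction energy from start to end of the path, with the products together as one complex. The path was followed from a single initial conformer. The thermal terms stem from the potential without the correction.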